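Read from the structures, the step is `CS[CH:4]=[C:2]=O.C1CO[CH:3]=[CH:6]C1>>CS[C@@H:4]1[C:2](=O)[C@H:6]2CCCO[C@@H:3]12`. As drawn, from left to right, this step is a [2+2] cycloaddition of a ketene with an alkene to a cyclobutanone. The ketene carries a methylthio group on C4, bonded through sulfur, along with one hydrogen; its neighbour C2 bears no hydrogen and is doubly bonded to both C4 and oxygen. The alkene partner is a six-membered ring of five carbons and one oxygen with one double bond, C6-C3. C3 carries one hydrogen and is bonded directly to the ring oxygen; C6 carries one hydrogen and is bonded to a methylene group of the ring. C4-C3 forms, joining the sulfur-bearing carbon to the oxygen-bearing carbon, and C2-C6 forms, joining the central carbon of the ketene to the other alkene carbon. C4-C2 drops to a single bond, and C6-C3 drops to a single bond. The atoms C4, C2, C6 and C3 make up a four-membered ring in which C2 is the carbonyl carbon. This ring shares C3-C6 with the six-membered ring, and the product is bicyclic. In the product as drawn, C3, C4 and C6 are stereocentres. The geometries are those optimised in the gas phase, and a solvent model enters by single-point energies on them; the level is B3LYP-D3(BJ)/def2-SVP throughout, and the kind of energy is electronic; as its zero a barrier has the separated molecules. In the gas phase this step's barrier is 11.6 kcal/mol; in a conductor-like polarizable continuum model of toluene it is 8.8 kcal/mol; the shift with the change of medium is -2.8 kcal/mol. In the class as counted, 79 steps, a median shift of -1.7 kcal/mol is found, and a span of -3.1 kcal/mol to -0.9 kcal/mol for eight of ten; this step, itself counted, lies within that span. If a further step of this class is in question, take 1.7 kcal/mol off the value in the gas phase, and the result estimates that step's barrier in the conductor-like model of toluene, the margin being 1.4 kcal/mol (so far does the span reach from its median); the margin speaks of the shift alone and leaves open whether the continuum model is right; more than half of the median shift is margin here (1.4 kcal/mol of 1.7 kcal/mol): the direction carries to a further step, the size much less so. On the present step 11.6 kcal/mol less 1.7 kcal/mol comes out at 9.9 kcal/mol; in the conductor-like model of toluene the calculation finds 8.8 kcal/mol, so that 1.1 kcal/mol lies between the two, inside the margin; the barrier in the gas phase, left as it is, lies 2.8 kcal/mol from the value computed in the conductor-like model of toluene.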